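Study notes on one azomethine ylide and one alkyne, written so I can rebuild the argument later. The partners are the ylide `C/[N+:6]([CH2-:9])=[CH:3]/C` and the alkyne `C[C:4]#[C:8]c1ccco1`. Start with the ylide. N6 carries a methyl group and stands between the two carbon ends. C3 carries a methyl group and one hydrogen, while C9 is a plain methylene end. As drawn, N6 has the formal positive charge and C9 the formal negative one. Now the alkyne. C4 carries a methyl group, and C8 carries the furyl ring, joined through the ring carbon next to the oxygen. Each end of the ylide can meet either end of the alkyne, so the ring can close in two ways.

Path 1 is `C/[N+:6]([CH2-:9])=[CH:3]/C.C[C:4]#[C:8]c1ccco1>>C[N:6]1[CH2:9][C:8](c2ccco2)=[C:4](C)[C@H:3]1C`. Here C3-C4 forms and C9-C8 forms. Path 2 is `C/[N+:6]([CH2-:9])=[CH:3]/C.C[C:4]#[C:8]c1ccco1>>C[N:6]1[CH2:9][C:4](C)=[C:8](c2ccco2)[C@H:3]1C`. Here C3-C8 forms and C9-C4 forms. Each path makes two new carbon-carbon bonds. On both, C3-N6 drops to a single bond, and the triple bond of the alkyne ends up as the double bond of the new ring. That ring has five atoms: N6, C3, C9, C4 and C8.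

The forecaster reasoned that the furyl ring would push electron density into the triple bond. It reasoned that C4 would then be the better acceptor end, but that inference is mistaken, as such a push makes C4 the more nucleophilic end. From the structures one would expect the ylide to react through its filled orbital, and the forecaster took the methyl group on C3 to enlarge the coefficient at that end, which is probably mistaken, as a donor on C3 tends to enlarge it at C9. From these premises the forecaster reasoned that the best orbital match would pair C3 with C4 and C9 with C8. The forecaster thought that the bond to C4 would develop ahead of the other one, and that electron deficiency at C8 would spread into the furyl ring. The forecaster thought that path 2 would lack this relief. The forecaster argued that path 2 would also press the furyl ring against the methyl group on C3 and the methyl group on N6. The forecaster expected that path 1 would have the lower barrier.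

Energies are given in electronic energy at ωB97M-V/def2-TZVP//B3LYP-D3(BJ)/def2-SVP in the gas phase and a barrier is counted from the separated molecules, unless something else is named. The blind forecast that path 1 would have the lower barrier does not hold: the barrier in electronic energy above the separated molecules at ωB97M-V/def2-TZVP//B3LYP-D3(BJ)/def2-SVP in the gas phase on path 1, 1.7 kcal/mol, and that on path 2, 1.4 kcal/mol, are about the same.

Next, the geometry of the two saddle points. Take path 1: the optimised structure shows 2.50 Å for C3-C4 and 2.57 Å for C9-C8 at the transition state of path 1. Over on path 2, C9-C4 at the transition state of path 2, 2.39 Å, is shorter than C3-C8, 2.58 Å.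

Back to the energies, with the two paths side by side: the barrier in electronic energy above the separated molecules at ωB97M-V/def2-TZVP//B3LYP-D3(BJ)/def2-SVP in the gas phase of path 2 and that of path 1 lie 0.3 kcal/mol apart, which counts as about the same. Path 2 and path 1 lie too close to name a winner.

How far have the new bonds come at these points? Bond orders are Wiberg bond orders in the IAO basis, at B3LYP-D3(BJ)/def2-SVP. The mean share of their change in bond order that the two forming bonds have made at the transition state of path 1, 18%, and that at the transition state of path 2, 20%, are about the same. The transition state is early in both paths.

How evenly do the two new bonds share that progress? At the transition state of path 1, C3-C4 and C9-C8 are about equally far along. Across the paths, the synchronicity at the transition state of path 2, 0.82, is smaller than that at the transition state of path 1, 0.95.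

Then the products, which are isomers. C8 with its furyl ring is joined to C9 in the product of path 1 and to C3 in the product of path 2. The reaction energy in electronic energy between the separate, relaxed molecules of the two sides at ωB97M-V/def2-TZVP//B3LYP-D3(BJ)/def2-SVP in the gas phase on path 2, -85.1 kcal/mol, is higher than that on path 1, -86.3 kcal/mol.

One more look at the barriers, for my own reference: the barrier in electronic energy above the separated molecules at B3LYP-D3(BJ)/def2-SVP in the gas phase on path 1, -1.3 kcal/mol, and that on path 2, -1.7 kcal/mol, are about the same.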